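`C/[C:9](CC#N)=[S+:4]\[O-:1].COC(=O)[CH:8]=[CH2:3]>>COC(=O)[C@H:8]1[O:1][S:4][C@:9](C)(CC#N)[CH2:3]1`

`CC(C)/[C:9](C)=[S+:4]/[O-:1].COC(=O)[CH:8]=[CH2:3]>>COC(=O)[C@@H:8]1[O:1][S:4][C@@:9](C)(C(C)C)[CH2:3]1`

The two reactions drawn here belong to one class: read from left to right, each is a 1,3-dipolar cycloaddition of a sulfine (a thiocarbonyl oxide) to an alkene.

Same in both reactions: the alkene, methyl acrylate, with its ester group on C8 and a plain methylene end at C3, and the three-atom sulfine unit of C9, S4 and O1. In that unit C9 is doubly bonded to S4, S4 has a formal plus charge and O1 a formal minus charge. C9 also carries a methyl group in both the cyanomethyl member and the isopropyl member. Two bonds form in each reaction: C9-C3 and O1-C8. The carbon end of the sulfine joins the methylene carbon, and the oxygen end joins the ester-bearing carbon. No bond breaks. C9-S4 drops to a single bond, and C3-C8 drops to a single bond. The one group changed is the second carbon substituent on C9: cyanomethyl in the cyanomethyl member, isopropyl in the isopropyl member. It sits directly on C9, an atom that takes on a new bond. In the cyanomethyl member the cyano group is joined to C9 through one methylene carbon. Each product is a neutral saturated five-membered ring of O1, S4, C9, C3 and C8, with the ester group on C8 and the methyl group and the changed group on C9.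

The numbers compared are electronic energies at B3LYP-D3(BJ)/def2-SVP; no structure is optimised anew in the solvent model: the geometries are the gas-phase ones; no lower barrier is named where the two lie within 1.0 kcal/mol; the zero of both barriers is the separated molecules.

The cyanomethyl member's barrier stands at 10.1 kcal/mol and the isopropyl member's at 10.4 kcal/mol in the gas phase, a gap of 0.3 kcal/mol: too close to call.

The barriers in a conductor-like polarizable continuum model of acetonitrile are 11.6 kcal/mol for the cyanomethyl member and 12.9 kcal/mol for the isopropyl member; between the two lies a gap of 1.3 kcal/mol, the cyanomethyl member being the lower.

The change from the gas phase to the conductor-like model of acetonitrile moves the cyanomethyl member's barrier by +1.5 kcal/mol and the isopropyl member's by +2.5 kcal/mol; the gap between the two, counted as the isopropyl member's barrier less the cyanomethyl member's, changes from +0.3 kcal/mol to +1.3 kcal/mol, by 1.0 kcal/mol.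

Among 436 counted pairs that 356 reactions of the class form, a barrier's move has a median size of 2.2 kcal/mol, a gap's move one of 0.7 kcal/mol, and eight of ten gaps move by no more than 1.1 kcal/mol; 297 of the pairs have a gap that is called in the gas phase: in the conductor-like model of acetonitrile the order is kept in 252 of these, turned round in none and too close to call in 45; this pair is among those counted.

Should a further pair of this class come up, the gap in the gas phase stands for the gap in the conductor-like model of acetonitrile, give or take 1.1 kcal/mol in eight cases of ten; a barrier by itself moves by 2.2 kcal/mol in the median, at least twice as far as a gap (0.7 kcal/mol); these numbers leave aside how near the continuum model comes to the truth.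

For this pair the gap's move is 1.0 kcal/mol: within the 1.1 kcal/mol that covers eight cases of ten; too close to call in the gas phase, the pair's order is called in the conductor-like model of acetonitrile: the cyanomethyl member has the lower barrier.

How often such an estimate holds was counted on some computed cases of the class; for further cases it may hold less often.

Each member's transition state is the exo one; the endo paths are not compared here. The def2-SVP basis is too small for the bonds of oxidised sulfur. With the geometries unchanged, a better level, ωB97M-V/def2-TZVP, gives gas-phase barriers of 21.3 kcal/mol for the cyanomethyl member and 22.0 kcal/mol for the isopropyl member.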